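`N#CC[N:8]=[C:6]=[N:1]CC#N.[O:2]=[CH:4][OH:3]`

Three bonds have to be made or broken, N8-H3, C6-O2 and O3-H3, and you read them off the step as drawn: `N#CC[N:8]=[C:6]=[N:1]CC#N.[O:2]=[CH:4][OH:3]>>N#CC[NH:8]/[C:6](=[N:1]/CC#N)[O:2][CH:4]=[O:3]`.

As drawn, from left to right, this step is an addition of a carboxylic acid to a carbodiimide over a ring of six, giving the O-acylisourea.

What stands on the left? You have the carbodiimide, with C6 as its carbon and a cyanomethyl group on each of its nitrogens, N8 and N1. Beside it stands formic acid, whose carbonyl oxygen is O2 and whose hydroxyl oxygen O3 holds H3. C4, the acid's carbon, carries one hydrogen. What stands on the right? You have one molecule, the O-acylisourea. Which bonds are new there? N8-H3 forms, and C6-O2 forms. Which bond is gone? O3-H3 breaks. You can read three changes of bond type from the drawing as well: N8-C6 drops to a single bond, O2-C4 drops to a single bond, and C4-O3 rises to a double bond. On the product side, then, O3 is the carbonyl oxygen of a formyl group, and O2 is the oxygen that links that group to C6. Which of the two nitrogens bears a hydrogen on that side? N8 bears the former H3, and N1 carries none. And which six atoms make up the ring? They are N8, C6, O2, C4, O3 and H3.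

The geometries, the harmonic frequencies and the energies all come from one level, B3LYP-D3(BJ)/def2-SVP in the gas phase; in this class two molecules become one; both reaction energies are taken between the separate, relaxed molecules of the two sides, the reactant side's energy being taken off the product side's; each species counts as an ideal gas at 1 atm, 298.15 K; what is called the entropy term is minus the temperature times the change of entropy: plus where entropy is lost, minus where it is gained. A correction of +15.1 kcal/mol leads from this step's reaction energy of -23.7 kcal/mol in electronic energy to -8.6 kcal/mol in free energy. One molecule is left where two moved and turned freely, their lost motion now vibration: the entropy term alone comes to +12.9 kcal/mol; zero-point energy and thermal enthalpy make up the other +2.2 kcal/mol of the correction. Taking every class together, over 30,148 computed steps in which two molecules become one, none larger than 28 non-hydrogen atoms, the corrections centre on a median of +18.1 kcal/mol, with four in five between +16.0 kcal/mol and +19.8 kcal/mol; where no class is known, the rule by the count of molecules serves: add 18.1 kcal/mol to the electronic reaction energy and keep a margin of 2.1 kcal/mol. That count is mostly of cycloadditions, though, and a whole class of any kind can lie outside its margin, often at about 15 kcal/mol. For the 71 steps counted in this class alone the correction has a median of +15.3 kcal/mol and spans +14.6 kcal/mol to +16.4 kcal/mol in four cases of five; this step lies inside that range. The class's rule gives a further step's reaction energy in free energy as its electronic reaction energy plus 15.3 kcal/mol, and its margin is 1.1 kcal/mol, that range's farthest reach from its median, which covers at least four in five of the counted steps; the margins told here describe the correction's spread, not the reaction energy's accuracy. For this step the count of molecules alone leads to -5.6 kcal/mol, the calculation to -8.6 kcal/mol: a gap of 3.0 kcal/mol, outside the count's margin of 2.1 kcal/mol. With the class known, -23.7 kcal/mol plus 15.3 kcal/mol comes to -8.4 kcal/mol, which leaves 0.2 kcal/mol to the computed -8.6 kcal/mol, inside the class's margin of 1.1 kcal/mol; of the two the class's rule lands nearer.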